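Two reactions for my notes, the cyclopentyl member first: `C1CCC([CH2:6]/[CH:7]=[CH:1]\[CH:2]=[CH:5]/[CH:3]=[CH2:4])C1>>C1CCC(/[CH:6]=[CH:7]/[CH:1]=[CH:2]\[CH:5]=[CH:3]/[CH3:4])C1`, then the carbamoyl member: `NC(=O)[CH2:6]/[CH:7]=[CH:1]\[CH:2]=[CH:5]/[CH:3]=[CH2:4]>>NC(=O)/[CH:6]=[CH:7]/[CH:1]=[CH:2]\[CH:5]=[CH:3]/[CH3:4]`. One class holds both reactions shown: taken from left to right as drawn, either one is a [1,7]-sigmatropic hydrogen shift.

The single change between the two structures is the group on C6: a cyclopentyl ring in the cyclopentyl member, a carbamoyl group in the carbamoyl member. The rest of this account goes for both reactions. Left-hand side: a seven-carbon open chain from C6 to C4, with C6 saturated and carrying H6, and C4 a methylene end. Right-hand side: an open chain with C6 doubly bonded and C4 a methyl end. The right-hand side has the H6-C4 bond and double bonds at C6-C7, C1-C2 and C5-C3, none of which the left-hand side has. Gone are the H6-C6 bond and the double bonds at C7-C1, C2-C5 and C3-C4, each of these three a single bond on the right. The changed group sits directly on C6, an atom whose bonds change: on the left on a saturated carbon beside H6, on the right on one end of the C6-C7 double bond. It is attached through a ring carbon in the cyclopentyl member and through the carbonyl carbon in the carbamoyl member. In both members it stands at the opposite end of the chain from C4.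

Lower means more negative or less positive, and a lower member is named only where the two differ by more than 1.0 kcal/mol; one definition serves both members: right-hand side less left-hand side, taken between the reactant and the product, each at its lowest located minimum; in the solvent model no structure is relaxed again: reactants and products stand as optimised in the gas phase; the four reaction energies are electronic energies, computed at B3LYP-D3(BJ)/def2-SVP. Taken in the gas phase, the reaction energy is -3.3 kcal/mol in the cyclopentyl member's case and -5.1 kcal/mol in the carbamoyl member's; the difference comes to 1.8 kcal/mol, and the lower value belongs to the carbamoyl member. The cyclopentyl member's reaction energy in a conductor-like polarizable continuum model of acetonitrile amounts to -3.5 kcal/mol, the carbamoyl member's to -6.1 kcal/mol: a difference of 2.6 kcal/mol, and the carbamoyl member lies lower. Run the carbamoyl member's reaction forwards and the cyclopentyl member's backwards, on paper: the energy of that exchange is the carbamoyl member's reaction energy less the cyclopentyl member's. The step from the gas phase to the conductor-like model of acetonitrile changes the reaction energy of the cyclopentyl member by -0.2 kcal/mol and that of the carbamoyl member by -1.0 kcal/mol; the difference reads -1.8 kcal/mol in the gas phase and -2.6 kcal/mol in the conductor-like model of acetonitrile and so changes by 0.8 kcal/mol. From 63 reactions of this class 140 pairs were formed and counted: one reaction energy shifts by 0.2 kcal/mol and a pair's difference by 0.2 kcal/mol (median sizes); in eight pairs out of ten the difference changes by 0.6 kcal/mol at most; for the 90 pairs that can be ranked in the gas phase, the ranking in the conductor-like model of acetonitrile is the same in 87, reversed in none and too close to call in 3; that count includes this pair. If the pair is a new one of this class, take the difference in the conductor-like model of acetonitrile to be its value in the gas phase: within 0.6 kcal/mol of that value eight times out of ten; the ranking is kept in 87 of 90 ranked pairs; in this class one reaction energy alone shifts no more than a difference changes: 0.2 kcal/mol against 0.2 kcal/mol in the median; what is measured is the change of medium, not the error of the continuum model. Held against that rule, this pair's difference changes by 0.8 kcal/mol, outside the rule's 0.6 kcal/mol; and the carbamoyl member keeps the lower reaction energy from the gas phase to the conductor-like model of acetonitrile.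

How often such an estimate holds was counted on some computed cases of the class; for further cases it may hold less often.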